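The bonds that have to change in `COC/[C:6](=[C:3](\C)[CH-:1][N+:2](C)=[CH2:5])[CH3:4]>>COC[C:6](/[C:3](C)=[CH:1]\[N:2](C)[CH3:5])=[CH2:4]` are H4-C4, which breaks, and H4-C5, which forms. As drawn, from left to right, this step is a [1,6] shift of hydrogen from a methyl group, cis to the dipole on the far carbon of the vinyl group, to the methylene end of a vinyl azomethine ylide, giving an N-methyl-1-aminodiene.

H4 starts on C4, a methyl carbon bound to C6, and ends on C5, the methylene carbon bound to N2, where it completes a new methyl group. Between these two carbons runs the chain through C6, C3, C1 and N2, and its bonds are redrawn in the same step: C4-C6 rises to a double bond, C6-C3 drops to a single bond, C3-C1 rises to a double bond, and N2-C5 drops to a single bond. The reactant is drawn with a negative charge on C1 and a positive charge on N2; the product is drawn with neither. C6 also carries the methoxymethyl group, while C3 and N2 each carry a methyl group. The drawing names the atoms involved and leaves several matters open. Where does H4 stand at the transition state? How far has each bond come? Does H4 change its charge on the way across? How high is the barrier, and where does the step end?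

The calculation locates a saddle point with a single imaginary frequency of 863i cm-1. There H4 stands between C4 and C5, with lengths of 1.52 Å for H4-C5 and 1.27 Å for H4-C4 at the transition state. The ends of the path supply the reference, with an H4-C4 distance of 1.12 Å at the reactant end of the path and an H4-C5 distance of 1.11 Å at the product end of the path.

Now the question of progress. Bond orders are Wiberg bond orders in the IAO basis and charges are IAO charges, at B3LYP-D3(BJ)/def2-SVP. H4-C5 has made 33% of its change in bond order at the transition state, and H4-C4 has made 34% of its change in bond order. H4-C4 and H4-C5 are about equally far along at the transition state, with a synchronicity of 0.98 at the transition state. This is an early transition state.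

What of the remaining bonds of the chain? One pair appears as C4-C6 with a bond order of 1.26 at the transition state and C3-C1 with a bond order of 1.40. The other pair appears as C6-C3 with a bond order of 1.41 and N2-C5 with a bond order of 1.24.

Does the migrating hydrogen pick up charge in transit? The computed values are H4 with a charge of 0.12 e at the reactant end of the path and H4 with a charge of 0.13 e at the transition state. The carbon it leaves appears as C4 with a charge of -0.39 e at the reactant end of the path and C4 with a charge of -0.37 e at the transition state. The carbon it approaches appears as C5 with a charge of -0.33 e at the reactant end of the path and C5 with a charge of -0.29 e at the transition state.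

Does anything stand between the two ends of the step? The path runs in one stage. For the energies, what follows is electronic energy at ωB97M-V/def2-TZVP on geometries from B3LYP-D3(BJ)/def2-SVP in the gas phase, with each barrier counted from the reactant at its lowest located minimum, wherever nothing else is named. The climb to the saddle point comes out as a 6.3 kcal/mol barrier at ωB97M-V/def2-TZVP//B3LYP-D3(BJ)/def2-SVP in the gas phase, in electronic energy, above the reactant at its lowest located minimum. The step ends with a -25.1 kcal/mol reaction energy at ωB97M-V/def2-TZVP//B3LYP-D3(BJ)/def2-SVP in the gas phase, in electronic energy, between the reactant and the product, each at its lowest located minimum.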